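In the drawn reaction `c1ccc([N-:1][N+:7]#[CH:9])cc1.Fc1ccc([C:6]#[CH:2])cc1>>Fc1ccc(-[c:6]2[n:1](-c3ccccc3)[n:7][cH:9][cH:2]2)cc1`, a phenyl ring sits on N1 and a para-fluorophenyl ring sits on C6, while C9 and C2 each carry a single hydrogen. As drawn, from left to right, this step is a 1,3-dipolar cycloaddition of a nitrile imine to an alkyne. The nitrile imine `[CH:9]#[N+:7][N-:1]c1ccccc1` offers a chain of three atoms, N1, N7 and C9, in that sequence. N1 bears the formal negative charge, N7 bears the formal positive charge, and a triple bond joins N7 to C9. The alkyne `[CH:2]#[C:6]c1ccc(F)cc1` is terminal: a triple bond joins C6 to C2, and the fluorine stands on the ring carbon opposite the one that bears C6. The product `Fc1ccc(-[c:6]2[cH:2][cH:9][n:7][n:1]2-c2ccccc2)cc1` is a pyrazole, whose ring of five atoms runs C6, N1, N7, C9, C2 and back to C6. Two bonds are new on the product side. C9-C2 forms between the carbon end of the nitrile imine and the terminal carbon of the alkyne. N1-C6 forms between the nitrogen that bears the phenyl ring and the alkyne carbon that bears the para-fluorophenyl ring. No pair of bonded atoms on the left is parted on the right, and every atom of both reactants stands in the product. C9-N7 and C2-C6, each drawn triple on the left, are bonds of the ring on the right. N7 carries no group in the product, and the product has no formal charges.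

The comparison is of electronic energies in the gas phase; a reaction energy is the difference between the separate, relaxed molecules of the two sides; one set of geometries, optimised at B3LYP-D3(BJ)/def2-SVP, serves both levels. At B3LYP-D3(BJ)/def2-SVP this step's reaction energy is -106.6 kcal/mol; at B3LYP-D3(BJ)/def2-TZVP it is -99.0 kcal/mol; that is a shift of +7.6 kcal/mol. For this class (384 counted steps), the shift has a median of +8.7 kcal/mol, eight of ten from +7.9 kcal/mol to +10.2 kcal/mol; this step, one of those counted, lies under that span. On a further step of the class, the estimate of the reaction energy at B3LYP-D3(BJ)/def2-TZVP is the value at B3LYP-D3(BJ)/def2-SVP plus 8.7 kcal/mol; 1.5 kcal/mol is the margin (how far that span reaches from its median); that margin is on the change of level alone. Applied to this step, the rule turns -106.6 kcal/mol into -97.9 kcal/mol (plus 8.7 kcal/mol), against -99.0 kcal/mol at B3LYP-D3(BJ)/def2-TZVP; the two values lie 1.1 kcal/mol apart, inside the margin; a step beyond the span's end nearer the median can still lie inside the margin, which is the span's longer side.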